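`N#CC[N:6]=[N+:2]=[N-:4].CC[C:7]#[C:9]C>>CC[c:7]1[n:4][n:2][n:6](CC#N)[c:9]1C`

`N#CC[N:6]=[N+:2]=[N-:4].C[C:9]#[C:7]C#N>>C[c:9]1[n:6](CC#N)[n:2][n:4][c:7]1C#N`

One class holds both reactions shown: taken from left to right as drawn, either one is a 1,3-dipolar cycloaddition of an azide to an alkyne.

The single change between the two structures is the group on C7: the ethyl member carries an ethyl group there, the cyano member a cyano group. On the left-hand side of each reaction stand two separate molecules. One is the same azide in both members, a chain of N6, N2 and N4 with a cyanomethyl group on N6. The other is an alkyne whose triple bond joins C7 and C9, with a methyl group on C9 and the varied group on C7. On the right-hand side stands one molecule, a triazole: a ring of five atoms, running C7, N4, N2, N6, C9 and back to C7. Two bonds are present there that the left-hand side lacks, N6-C9 and N4-C7. The triple bond between C7 and C9 is gone, as is the chain of cumulated double bonds from N6 through N2 to N4; each pair of neighbours stays linked within the ring. The varied group sits directly on C7, an atom whose bonds change, on the left-hand side at one end of the alkyne and on the right-hand side as a ring substituent beside N4 and C9.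

Lower means more negative or less positive, and a lower member is named only where the two differ by more than 1.0 kcal/mol; the structures of reactants and products were optimised once, in the gas phase, and both media use them; right-hand side less left-hand side, taken between the separate, relaxed molecules of the two sides: that is either member's reaction energy; neither the kind of energy nor the level changes: each number is an electronic reaction energy at B3LYP-D3(BJ)/def2-SVP.

The reaction energies in the gas phase are -73.7 kcal/mol (the ethyl member) and -69.3 kcal/mol (the cyano member); the two differ by 4.4 kcal/mol, with the ethyl member the lower.

In a conductor-like polarizable continuum model of toluene the ethyl member shows a reaction energy of -74.3 kcal/mol, the cyano member one of -70.2 kcal/mol; the ethyl member's reaction energy is the lower of the two, by 4.1 kcal/mol.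

Subtracting the ethyl member's reaction energy from the cyano member's gives the energy of a formal exchange: the cyano member's reaction forwards, the ethyl member's backwards.

The ethyl member's reaction energy shifts by -0.6 kcal/mol between the gas phase and the conductor-like model of toluene; the cyano member's shifts by -0.9 kcal/mol; the difference between the two changes by 0.3 kcal/mol, from +4.4 kcal/mol to +4.1 kcal/mol.

Within the class (420 counted pairs from 327 reactions), signs aside, the median is 0.6 kcal/mol for a reaction energy's shift and 0.2 kcal/mol for a difference's change, and 0.6 kcal/mol bounds the change in eight pairs out of ten; ranking is possible in the gas phase for 264 pairs: in the conductor-like model of toluene the ranking comes out the same in 237, opposite in none, too close to call in 27; that count includes this pair.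

Looking ahead to the next pair of this class, take the difference as it stands in the gas phase and use that value in the conductor-like model of toluene: eight pairs out of ten stay within 0.6 kcal/mol; the lower member stays the lower in 237 of 264 pairs that can be ranked; one reaction energy alone shifts by 0.6 kcal/mol in the median, at least double the 0.2 kcal/mol of a difference; the counts compare one setting with the other and give no verdict on the continuum model.

This pair's own difference changes by 0.3 kcal/mol between the two settings, within the rule's 0.6 kcal/mol; the ranking is the same both times: the ethyl member lies lower in the gas phase and in the conductor-like model of toluene.

How often such an estimate holds was counted on some computed cases of the class; for further cases it may hold less often.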